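Look at the drawn structures first. Both reactions use the same diene, `[CH2:2]=[CH:6][C:5](=[CH2:7])Br`, which carries bromine on C5, one of its two inner carbons. The partner differs: it is `[CH2:9]=[C:8](F)C(=O)OC` in the fluoro member and `[CH2:9]=[C:8](SC)C(=O)OC` in the methylthio member. Each partner has a carbon-carbon double bond, C8-C9, with C9 a bare methylene end and C8 holding two groups: the ester group and the group that varies. The fluoro reaction as drawn is `Br[C:5]([CH:6]=[CH2:2])=[CH2:7].COC(=O)[C:8](F)=[CH2:9]>>COC(=O)[C@:8]1(F)[CH2:2][CH:6]=[C:5](Br)[CH2:7][CH2:9]1`, and the methylthio reaction joins the same labelled atoms. Two bonds form, C2-C8 and C7-C9, so the varied group sits right on an atom that gains a bond, with C9 next to it. C6-C5 rises to a double bond, while C2-C6, C5-C7 and C8-C9 each drop to a single bond. The product, `COC(=O)[C@:8]1(F)[CH2:2][CH:6]=[C:5](Br)[CH2:7][CH2:9]1` for the fluoro member, is a six-membered ring with bromine still on C5.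

What should the change on C8 do? The forecaster reasoned that the small fluorine would pull electron density out of the double bond and make the partner more electrophilic. The methylthio group was thought to donate into the double bond through sulfur and to make the partner less electrophilic. The forecaster also expected sulfur to get in the way of the new bond at C8. The forecaster concluded that the fluoro member would have the lower barrier and that the gap would be of a size it named.

Energies are given in electronic energy at ωB97M-V/def2-TZVP//B3LYP-D3(BJ)/def2-SVP in the gas phase, unless something else is named, and a barrier is counted from the separated molecules. The blind forecast that the fluoro member would have the lower barrier holds: the barrier in electronic energy above the separated molecules at ωB97M-V/def2-TZVP//B3LYP-D3(BJ)/def2-SVP in the gas phase for the fluoro member, 18.5 kcal/mol, is lower than that for the methylthio member, 19.9 kcal/mol. The blind forecast of 2.0 kcal/mol for the gap by which the fluoro member would lie below the other, both barriers taken in electronic energy above the separated molecules at ωB97M-V/def2-TZVP//B3LYP-D3(BJ)/def2-SVP in the gas phase, came out 0.6 kcal/mol too large, which counts as a hit.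

With the methylthio group in place of fluorine on C8, the barrier in electronic energy above the separated molecules at ωB97M-V/def2-TZVP//B3LYP-D3(BJ)/def2-SVP in the gas phase of the methylthio member lies 1.4 kcal/mol above that of the fluoro member. For the method behind the geometries, the barrier in electronic energy above the separated molecules at B3LYP-D3(BJ)/def2-SVP in the gas phase for the fluoro member, 10.9 kcal/mol, and that for the methylthio member, 10.8 kcal/mol, are about the same.

Now the two transition states, bond by bond. The varied group stands on C8, and the new bond at that atom is C2-C8. C2-C8 at the transition state of the fluoro member, 2.48 Å, is shorter than that bond at the transition state of the methylthio member, 2.83 Å. The other new bond, C7-C9, ends on C9, the neighbour of the carbon with the varied group. C7-C9 at the transition state of the fluoro member, 2.08 Å, is longer than that bond at the transition state of the methylthio member, 1.95 Å.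

Next comes the progress of the bonds. The bond orders are of Wiberg's kind, in the IAO basis, at B3LYP-D3(BJ)/def2-SVP. At the transition state of the fluoro member, C7-C9 is further along than C2-C8, and C7-C9 is further along than C2-C8 at the transition state of the methylthio member. Taking the two new bonds as a pair, the mean share of their change in bond order that the two forming bonds have made at the transition state of the fluoro member, 34%, and that at the transition state of the methylthio member, 34%, are about the same. The transition state is early in both members. On how evenly the two bonds change, the synchronicity at the transition state of the methylthio member, 0.46, is smaller than that at the transition state of the fluoro member, 0.67.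

At the product end of the path, the reaction energy in electronic energy between the separate, relaxed molecules of the two sides at ωB97M-V/def2-TZVP//B3LYP-D3(BJ)/def2-SVP in the gas phase for the fluoro member, -50.6 kcal/mol, is lower than that for the methylthio member, -48.2 kcal/mol.

Does the barrier go along with the C2-C8 distance at the transition state?

In this pair the lower barrier in electronic energy above the separated molecules at ωB97M-V/def2-TZVP//B3LYP-D3(BJ)/def2-SVP in the gas phase goes with the shorter C2-C8 distance at the transition state.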